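Structures as drawn first: `COc1cccc([C:1]#[N+:3][CH-:4][C:9](C2CC2)=[O:8])c1>>COc1cccc(-[c:1]2[n:3][cH:4][c:9](C3CC3)[o:8]2)c1`. C1 carries a benzene ring with a methoxy group meta to it, and C1 is triple-bonded to N3, which has the formal plus charge. Next to N3 sits C4, a carbon with one hydrogen and the formal minus charge. C4 is bonded to the carbonyl carbon C9, which bears the cyclopropyl group and the carbonyl oxygen O8. The product has a five-membered ring holding one nitrogen and one oxygen.

The step drawn here, read from left to right, is a ring closure of a C-acyl nitrile ylide to an oxazole.

C1-O8 is the new bond. C1-N3 drops to a double bond, C9-O8 drops to a single bond, and C4-C9 rises to a double bond. The saddle point and the minima on both sides were optimised at B3LYP-D3(BJ)/def2-SVP, and every other level here is a single point on those structures. Open questions for my notes: how high is the barrier at the level of the geometry, what does each other level give for this saddle point, and how far apart are those numbers?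

One line on conventions: the setting, unless another is named: electronic energy, B3LYP-D3(BJ)/def2-SVP, the gas phase, with a barrier measured from the minimum at the reactant end of the path.

Barriers first. The level of the geometry puts the step at a 1.2 kcal/mol barrier above the minimum at the reactant end of the path, in electronic energy at B3LYP-D3(BJ)/def2-SVP in the gas phase. The first single point comes to a 2.0 kcal/mol barrier above the minimum at the reactant end of the path, in electronic energy at B3LYP/def2-SVP//B3LYP-D3(BJ)/def2-SVP in the gas phase. A different functional in the same basis set brings a 1.4 kcal/mol barrier above the minimum at the reactant end of the path, in electronic energy at PBE0-D3(BJ)/def2-SVP//B3LYP-D3(BJ)/def2-SVP in the gas phase. Turning to the other basis set, one single point has a 1.7 kcal/mol barrier above the minimum at the reactant end of the path, in electronic energy at ωB97X-D/def2-TZVP//B3LYP-D3(BJ)/def2-SVP in the gas phase. The final level gives a 0.7 kcal/mol barrier above the minimum at the reactant end of the path, in electronic energy at ωB97M-V/def2-TZVP//B3LYP-D3(BJ)/def2-SVP in the gas phase.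

Now the reaction energies, in the same order. The starting entry is a -37.5 kcal/mol reaction energy between the minima at the two ends of the path, in electronic energy at B3LYP-D3(BJ)/def2-SVP in the gas phase. Next comes a -36.9 kcal/mol reaction energy between the minima at the two ends of the path, in electronic energy at B3LYP/def2-SVP//B3LYP-D3(BJ)/def2-SVP in the gas phase. The third entry is a -43.1 kcal/mol reaction energy between the minima at the two ends of the path, in electronic energy at PBE0-D3(BJ)/def2-SVP//B3LYP-D3(BJ)/def2-SVP in the gas phase. Then I note a -42.8 kcal/mol reaction energy between the minima at the two ends of the path, in electronic energy at ωB97X-D/def2-TZVP//B3LYP-D3(BJ)/def2-SVP in the gas phase. The final entry is a -45.5 kcal/mol reaction energy between the minima at the two ends of the path, in electronic energy at ωB97M-V/def2-TZVP//B3LYP-D3(BJ)/def2-SVP in the gas phase.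

Back to the barrier, for the shifts against the level of the geometry. Taking the levels in the same order, from B3LYP-D3(BJ)/def2-SVP to B3LYP/def2-SVP//B3LYP-D3(BJ)/def2-SVP the barrier, counted from the minimum at the reactant end of the path, moves by 0.8 kcal/mol: the two values count as about the same; both barriers are in electronic energy in the gas phase. For the next single point, from B3LYP-D3(BJ)/def2-SVP to PBE0-D3(BJ)/def2-SVP//B3LYP-D3(BJ)/def2-SVP the barrier, counted from the minimum at the reactant end of the path, moves by 0.2 kcal/mol: the two values count as about the same; both barriers are in electronic energy in the gas phase. In the other basis set, from B3LYP-D3(BJ)/def2-SVP to ωB97X-D/def2-TZVP//B3LYP-D3(BJ)/def2-SVP the barrier, counted from the minimum at the reactant end of the path, moves by 0.5 kcal/mol: the two values count as about the same; both barriers are in electronic energy in the gas phase. And for the final level, from B3LYP-D3(BJ)/def2-SVP to ωB97M-V/def2-TZVP//B3LYP-D3(BJ)/def2-SVP the barrier, counted from the minimum at the reactant end of the path, moves by 0.5 kcal/mol: the two values count as about the same; both barriers are in electronic energy in the gas phase.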